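`CC(=O)[C:3]([C:4](C)=[O:1])=[C:2]=[O:9].FC(F)(F)[CH:5]=[O:10]>>CC(=O)[C:3]1=[C:4](C)[O:1][C@H:5](C(F)(F)F)[O:10][C:2]1=[O:9]`

`CC(=O)[C:3]([C:4](C)=[O:1])=[C:2]=[O:9].[CH2:5]=[O:10]>>CC(=O)[C:3]1=[C:4](C)[O:1][CH2:5][O:10][C:2]1=[O:9]`

Each of the two reactions drawn here, read from left to right, is a [4+2] cycloaddition of an alpha-oxoketene with a carbonyl compound to a 1,3-dioxin-4-one.

What stays the same in the trifluoromethyl member and the hydrogen member is the ketene partner and the set of bonds drawn. In this partner, C2 carries double bonds to O9 and to C3, and C3 bears two acetyl groups. One of these holds the labelled atoms C4 and O1; the other stands outside the labelled atoms. The second partner is an aldehyde with its carbonyl atoms labelled C5 and O10: trifluoroacetaldehyde in the trifluoromethyl member, formaldehyde in the hydrogen member.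

Two bonds form. O1-C5 joins the acetyl oxygen to the aldehyde carbon, and C2-O10 joins the ketene carbon to the aldehyde oxygen. No bond breaks outright. O1-C4, C3-C2 and C5-O10 each drop to a single bond, and C4-C3 rises to a double bond.

The one group that is changed sits on C5: a trifluoromethyl group in the trifluoromethyl member, a hydrogen in the hydrogen member. C5 is an atom of the new bond O1-C5, so this group stands directly on a reacting atom.

Each product holds a six-membered ring of O1, C5, O10, C2, C3 and C4. In that ring, C4 bears a methyl group, C3 the second acetyl group and C2 the carbonyl oxygen O9. In the trifluoromethyl member's product, C5 is a stereocentre bearing one hydrogen and the trifluoromethyl group; in the hydrogen member's product, C5 is a methylene carbon.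

A barrier means, for both members, the height above the separated molecules; the energies at both levels rest on the geometries optimised at B3LYP-D3(BJ)/def2-SVP; which barrier is the lower is said only for gaps over 1.0 kcal/mol; every barrier below is an electronic energy in the gas phase.

At M06-2X/def2-TZVP one finds a barrier of 4.8 kcal/mol for the trifluoromethyl member and of 6.4 kcal/mol for the hydrogen member; the gap is 1.6 kcal/mol, and the lower barrier is the trifluoromethyl member's.

At ωB97M-V/def2-TZVP the calculation gives 3.7 kcal/mol for the trifluoromethyl member and 5.4 kcal/mol for the hydrogen member, a gap of 1.7 kcal/mol with the trifluoromethyl member as the lower.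

The barriers move by -1.1 kcal/mol for the trifluoromethyl member and by -1.0 kcal/mol for the hydrogen member between M06-2X/def2-TZVP and ωB97M-V/def2-TZVP; with its sign, as the hydrogen member's barrier less the trifluoromethyl member's, the gap reads +1.6 kcal/mol and then +1.7 kcal/mol: a move of 0.1 kcal/mol.

With 628 pairs of 377 reactions of this class counted, a barrier's move has a median size of 1.3 kcal/mol, a gap's move one of 0.3 kcal/mol, and eight of ten gaps move by no more than 0.6 kcal/mol; counted over the 302 pairs whose gap is called at M06-2X/def2-TZVP: the same order at ωB97M-V/def2-TZVP in 245, the other order in none, too close to call in 57; the count takes in this pair too.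

If a further pair of this class is in question, take the gap at M06-2X/def2-TZVP as the estimate of the gap at ωB97M-V/def2-TZVP, usually to within 0.6 kcal/mol; against a gap's 0.3 kcal/mol, a barrier's own median move is 1.3 kcal/mol: twice as much or more; these numbers leave aside how near either level comes to the truth.

Worked on this pair: a move of 0.1 kcal/mol, within the allowance of 0.6 kcal/mol; and the order stands: the lower barrier is the trifluoromethyl member's at M06-2X/def2-TZVP and at ωB97M-V/def2-TZVP.

How often such an estimate holds was counted on some computed cases of the class; for further cases it may hold less often.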